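In `FC(F)(F)c1ccc([N:5]=[N+:2]=[N-:9])cc1.C/[CH:8]=[CH:7]\CC#N>>C[C@H:8]1[N:5](c2ccc(C(F)(F)F)cc2)[N:2]=[N:9][C@H:7]1CC#N`, two new bonds have to be made, N5-C8 and N9-C7, and no atom leaves either molecule. N5 carries the benzene ring with the trifluoromethyl group, C8 carries the methyl group, and C7 carries the cyanomethyl group. N5-N2 drops to a single bond. C8-C7 drops to a single bond as well. The product holds a five-membered ring made of N5, N2, N9, C7 and C8. The step drawn here, read from left to right, is a 1,3-dipolar cycloaddition of an azide to an alkene.

At the saddle point the reacting atoms form a ring of five atoms. That saddle point and the minima on both sides were optimised at B3LYP-D3(BJ)/def2-SVP in the gas phase, and each other level here is a single-point energy on those structures. How high is the barrier at the level of the geometry? What does each other level give for the same saddle point, and how far does each number stand from that first one?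

The level is B3LYP-D3(BJ)/def2-SVP in the gas phase, the energies are given in electronic energy and a barrier is counted from the separated molecules, unless something else is named. The climb to the saddle point comes out as a barrier of 11.1 kcal/mol in electronic energy above the separated molecules at B3LYP-D3(BJ)/def2-SVP in the gas phase. With the dispersion term still in place and the other basis set, the calculation gives a barrier of 9.4 kcal/mol in electronic energy above the separated molecules at B3LYP-D3(BJ)/6-31G(d)//B3LYP-D3(BJ)/def2-SVP in the gas phase. The same basis set with the dispersion term removed stands at a barrier of 20.3 kcal/mol in electronic energy above the separated molecules at B3LYP/6-31G(d)//B3LYP-D3(BJ)/def2-SVP in the gas phase. Returning to the original basis set, with the term still removed, the saddle point has a barrier of 22.1 kcal/mol in electronic energy above the separated molecules at B3LYP/def2-SVP//B3LYP-D3(BJ)/def2-SVP in the gas phase.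

The two ends of the step can be taken through the same four levels in the same order. The step has a reaction energy of -29.9 kcal/mol in electronic energy between the separate, relaxed molecules of the two sides at B3LYP-D3(BJ)/def2-SVP in the gas phase. The next level in the order gives a reaction energy of -31.5 kcal/mol in electronic energy between the separate, relaxed molecules of the two sides at B3LYP-D3(BJ)/6-31G(d)//B3LYP-D3(BJ)/def2-SVP in the gas phase. Then comes a reaction energy of -23.0 kcal/mol in electronic energy between the separate, relaxed molecules of the two sides at B3LYP/6-31G(d)//B3LYP-D3(BJ)/def2-SVP in the gas phase, and the last of the four gives a reaction energy of -21.3 kcal/mol in electronic energy between the separate, relaxed molecules of the two sides at B3LYP/def2-SVP//B3LYP-D3(BJ)/def2-SVP in the gas phase.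

How far do the barriers stand from the one at the level of the geometry, taken once more in that order? For the level that changes the basis set alone, with B3LYP-D3(BJ)/def2-SVP as the reference, B3LYP-D3(BJ)/6-31G(d)//B3LYP-D3(BJ)/def2-SVP gives a barrier, counted from the separated molecules, that is 1.7 kcal/mol lower, in electronic energy in the gas phase. For the level that also removes the dispersion term, with B3LYP-D3(BJ)/def2-SVP as the reference, B3LYP/6-31G(d)//B3LYP-D3(BJ)/def2-SVP gives a barrier, counted from the separated molecules, that is 9.2 kcal/mol higher, in electronic energy in the gas phase. Within the original basis set, at B3LYP-D3(BJ)/def2-SVP, in electronic energy, the D3(BJ) dispersion term lowers the barrier, counted from the separated molecules, by 11.0 kcal/mol.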